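Bonds to make and break in `C/[C:2]([CH3:8])=[CH:7]/[CH:5]=[N:6]/c1ccc(C(F)(F)F)cc1>>C[C:2](=[CH2:8])/[CH:7]=[CH:5]\[NH:6]c1ccc(C(F)(F)F)cc1`: H8-N6 forms and H8-C8 breaks, with H8 passing from carbon C8 to nitrogen N6 within one molecule.

The starting molecule is an imine with an alkene on its carbon. Its chain runs N6, C5, C7, C2, with a double bond between N6 and C5, a single bond between C5 and C7, and a double bond between C7 and C2. C5 and C7 carry one hydrogen each. C2 carries two methyl groups. One of these is C8, the methyl cis to C5 across the double bond, and H8 is one of its three hydrogens. N6 carries a phenyl ring, and this ring has a trifluoromethyl group para to the nitrogen. N6 has no hydrogen in the starting molecule.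

Along the chain, C8-C2 rises to a double bond, C2-C7 drops to a single bond, C7-C5 rises to a double bond, and C5-N6 drops to a single bond. In the product, C8 is a methylene end on C2, N6 is an amine nitrogen bearing the former H8 and the aryl ring, and C2 and N6 stand cis across the new double bond between C7 and C5.

This reaction's class has a card (the numbers of one class's reactions, counted together), which rests on 38 reactions of our own computing; each is, as drawn, a [1,5] sigmatropic shift of hydrogen from a methyl group, cis to the imine carbon and facing the lone pair of nitrogen, to the nitrogen of a 1-azadiene, giving a dienamine; without exception they start from an aldimine of 3-methylbut-2-enal with a carbon group on nitrogen or an N-methyl aldimine of a 2-substituted 3-methylbut-2-enal. All energies here are electronic, at ωB97M-V/def2-TZVP//B3LYP-D3(BJ)/def2-SVP in the gas phase, and a barrier is measured from the minimum at the reactant end of the path. Eight of ten barriers of the card lie between 28.1 kcal/mol and 29.5 kcal/mol; the median is 28.9 kcal/mol. As an estimate for a member left out, the median of the others has a mean absolute error of 0.5 kcal/mol; for 100% of the members it lies within two kcal/mol. The card's estimate for this reaction, made without it, comes to 29.0 kcal/mol. This reaction's own calculation finds a barrier of 28.9 kcal/mol. That lies inside the span of the card's middle eight tenths. The estimate is 0.1 kcal/mol too high; this miss is smaller than the card's mean error, 0.5 kcal/mol. At the saddle point, H8-N6 measures 1.31 Å to 1.33 Å in eight of ten of the card's reactions, 1.32 Å by the card's estimate and 1.33 Å in the calculation; H8-C8 measures 1.39 Å to 1.41 Å in eight of ten of the card's reactions, 1.40 Å by the card's estimate and 1.40 Å in the calculation.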